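One look at the two cations starts everything: `C[C:5](C)=[O+:4][CH2:8][C@H:7](C(F)(F)F)[CH:9]=[CH2:6]>>C[C:5](C)([CH2:6]/[CH:9]=[CH:7]\C(F)(F)F)[O+:4]=[CH2:8]`. The forecaster thought of a cyclic array of six atoms, running through O4, C5, C6, C9, C7 and C8.

The step drawn here, read from left to right, is a gas-phase 2-oxonia-Cope rearrangement of an isolated homoallyl oxocarbenium ion.

What must change is plain from the drawing. C5-C6 forms and C8-C7 breaks. C5-O4 drops to a single bond and O4-C8 rises to a double bond. C9-C6 drops to a single bond and C7-C9 rises to a double bond. Two methyl groups stand on C5, and the trifluoromethyl group stands on C7. The reacting atoms form a ring of six atoms in a boat shape.

Which end of the path should the saddle point lie near? The forecaster reasoned that the two methyl groups would stabilise the oxocarbenium centre of the reactant, while the methylene end of the product would have no alkyl stabilisation. It concluded that the step should be uphill and that the transition state should therefore be late.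

What should the two changing bonds look like there? The forecaster reasoned that partial charge would be spread over both fragments. It expected both bonds to be stretched at the saddle point, with the forming one shorter than the breaking one.

How high should the barrier be? The forecaster argued that the cationic character should hold it beneath that of a neutral hydrocarbon rearrangement. It also expected the boat arrangement, the uphill energy and the withdrawing trifluoromethyl group to push it upward.

Now for the calculation, and for the height of the climb. Barriers are counted from the minimum at the reactant end of the path; unless something else is named they are given in electronic energy, in the gas phase, at M06-2X/def2-TZVP//B3LYP-D3(BJ)/def2-SVP. The saddle point is a genuine one, with a single imaginary frequency of 360i cm-1. Keeping the structures of the saddle point and of the minima on both sides as B3LYP-D3(BJ)/def2-SVP gave them, the barrier in electronic energy above the minimum at the reactant end of the path in the gas phase is 24.5 kcal/mol at B3LYP-D3(BJ)/def2-SVP, 25.3 kcal/mol at M06-2X/6-311+G(d,p), 22.5 kcal/mol at PBE0-D3(BJ)/def2-TZVP, 25.6 kcal/mol at ωB97X-D/def2-TZVP and 25.6 kcal/mol at M06-2X/def2-TZVP. The blind forecast of 23.0 kcal/mol for the barrier in electronic energy above the minimum at the reactant end of the path at M06-2X/def2-TZVP//B3LYP-D3(BJ)/def2-SVP in the gas phase was 2.6 kcal/mol too low.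

What does the whole step cost? The two ends of the path are separated by a reaction energy in electronic energy between the minima at the two ends of the path at M06-2X/def2-TZVP//B3LYP-D3(BJ)/def2-SVP in the gas phase that comes to 13.7 kcal/mol.

Does a continuum medium change the height? Going from the gas phase to the SMD (solvation model based on density) continuum model of acetonitrile at B3LYP-D3(BJ)/def2-SVP, in electronic energy, moves the barrier, counted from the reactant at its lowest located minimum, by 0.7 kcal/mol, which counts as about the same. For the other medium, going from the gas phase to the SMD (solvation model based on density) continuum model of toluene at B3LYP-D3(BJ)/def2-SVP, in electronic energy, moves the barrier, counted from the reactant at its lowest located minimum, by 0.6 kcal/mol, which counts as about the same.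

Next comes the geometry of the saddle point, beginning with the new bond. The optimised structure has C5-C6 measuring 1.69 Å at the transition state, and the product has C5-C6 measuring 1.53 Å at the product end of the path. The blind forecast of 2.15 Å for C5-C6 at the transition state was 0.46 Å too long.

Then the bond that breaks. The reactant has C8-C7 measuring 1.56 Å at the reactant end of the path, and the saddle point has C8-C7 measuring 1.96 Å at the transition state. The forecast of 2.30 Å for C8-C7 was 0.34 Å too long.

Which of the two bonds moves in the imaginary mode? Of the stretching of the two forming and breaking bonds in the imaginary mode, C8-C7 makes up 92%.

One question remains: where on the path does the saddle point stand? By bond order is meant the Wiberg bond order in the IAO basis, by charge the IAO charge, at B3LYP-D3(BJ)/def2-SVP. The computed structure shows C5-C6 with a bond order of 0.78 at the transition state and C8-C7 with a bond order of 0.51. C5-C6 has covered 78% of the way to its product bond order, and C8-C7 has covered 47% of the way to its product bond order. On average the two forming and breaking bonds stand at 63% of their change in bond order. The blind forecast that the transition state would be late holds: the saddle point is late.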